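Which groups sit on the reacting atoms can be read from the reaction as drawn: `[CH:5]#[N+:6][CH2-:8].CC[N:3]=[C:9](C)C>>CC[N:3]1[CH2:8][N:6]=[CH:5][C:9]1(C)C`. The step drawn here, read from left to right, is a 1,3-dipolar cycloaddition of a nitrile ylide to an imine. The nitrile ylide `[CH:5]#[N+:6][CH2-:8]` is a chain of three heavy atoms: C5 bears one hydrogen and a triple bond to N6, N6 carries the formal positive charge, and C8, a methylene end, carries the formal negative charge. The imine `CC[N:3]=[C:9](C)C` has an ethyl group on N3 and two methyl groups on C9, and a double bond joins these two atoms. Two bonds form: C5-C9 links the methine end of the ylide to the imine carbon, and C8-N3 links its methylene end to the imine nitrogen. C9-N3 drops to a single bond. The new five-membered ring has a double bond between C5 and N6 and no formal charge; C9 now bears C5, N3 and its two methyl groups, and N3 bears C8, C9 and the ethyl group. In this class two molecules meet at the saddle point; its barriers here are measured from the separated molecules, at B3LYP-D3(BJ)/def2-SVP, on that level's own geometries and harmonic frequencies, each gas ideal at 1 atm, 298.15 K. From electronic to Gibbs free energy a barrier adds three changes: zero-point energy, thermal enthalpy, and entropy times minus the temperature. This step has an electronic barrier of 6.7 kcal/mol; in free energy it stands at 21.8 kcal/mol: a correction of +15.1 kcal/mol. By itself the entropy term is +13.9 kcal/mol: two molecules that moved freely are one unit at the saddle point, and that motion is now vibration. Among 30 steps of this class the correction runs from +12.9 kcal/mol to +14.8 kcal/mol in four cases of five, with +13.4 kcal/mol as its median; the step told here lies over that range. On a further step of the class add 13.4 kcal/mol to the electronic barrier and keep a margin of 1.4 kcal/mol: that held in at least four of five counted steps. 6.7 kcal/mol plus 13.4 kcal/mol makes 20.1 kcal/mol; computed: 21.8 kcal/mol; the gap, 1.7 kcal/mol, lies outside the margin.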